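Let us start with what the forecaster has on the board and what it lacks. It has the two drawn structures, `COC(=O)[CH:5]1[CH:7]=[CH:9][CH:1]=[CH:4]1` going to `COC(=O)C1=CC=CC1`, the list of bonds that change, and the questions asked. It has no energy, no length and no bond order from any calculation.

We can read the drawing ourselves. The ring has five carbons. C5 is the saturated one, and it carries both H5 and the ester group. C4 is its ring neighbour on one side, C7 on the other. H5-C5 breaks and H5-C4 forms. In the product C5 is an alkene carbon, still bearing the ester group, and C4 is the saturated ring carbon.

Now the forecast. The forecaster pictured H5 bridging C5 and C4 while the double bonds walk around the ring. It reasoned that the ester group ends up conjugated with the diene, so the step should release energy. The forecaster argued that the bridged arrangement would spread electron density over the ring carbons and that the carbonyl on C5 should steady it. The forecaster judged that the s-trans arrangement would profit from this somewhat less than the other orientation. On the geometry, it expected both partial bonds to hydrogen to be stretched by like amounts. The forecaster thought that the breaking bond should stay a little shorter than the forming one, and it expected the asymmetry to be mild. Its guess for the position of the transition state was central.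

We turn to the calculation, geometry to begin with. At the saddle point it gives 1.34 Å for H5-C4 and 1.29 Å for H5-C5 at the transition state. For reference, the calculation has H5-C5 at 1.11 Å at the reactant end of the path and H5-C4 at 1.11 Å at the product end of the path. Before we talk about how much bonding that is, a convention: charges are IAO charges and bond orders are Wiberg bond orders in the IAO basis, at B3LYP-D3(BJ)/def2-SVP. The calculation then gives a bond order of 0.45 for H5-C5 at the transition state and a bond order of 0.40 for H5-C4. As for the overall position, on average the two forming and breaking bonds stand at 46% of their change in bond order. Around the ring the calculation gives a bond order of 1.29 for C5-C7, a bond order of 1.51 for C7-C9 and a bond order of 1.40 for C9-C1. About the course of the path, the path runs in one stage.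

Next the energies, and again a convention: unless something else is named, an energy here is an electronic energy at ωB97M-V/def2-TZVP on geometries from B3LYP-D3(BJ)/def2-SVP in the gas phase, and a barrier is counted from the reactant at its lowest located minimum. For the climb the calculation gives a 22.5 kcal/mol barrier in electronic energy above the reactant at its lowest located minimum at ωB97M-V/def2-TZVP//B3LYP-D3(BJ)/def2-SVP in the gas phase. For the whole step it gives a reaction energy of -6.4 kcal/mol in electronic energy between the separate, relaxed molecules of the two sides at ωB97M-V/def2-TZVP//B3LYP-D3(BJ)/def2-SVP in the gas phase.

Now we go through the guesses one at a time. On the height of the climb, the blind forecast of 23.5 kcal/mol for the barrier in electronic energy above the reactant at its lowest located minimum at ωB97M-V/def2-TZVP//B3LYP-D3(BJ)/def2-SVP in the gas phase came out 1.0 kcal/mol too high, which counts as a hit. On the forming bond, the blind forecast of 1.48 Å for H5-C4 at the transition state came out 0.14 Å too long, which counts as a hit. On the breaking bond, the forecast of 1.38 Å for H5-C5 came out 0.09 Å too long, which counts as a hit. On where the saddle point lies along the way, the blind forecast that the transition state would be central holds: the transition state is central.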